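Start with the drawing, and keep your eye on the groups at the reacting atoms: `CC(=O)N(C)c1cc[c:4]([N:9]=[N+:3]=[N-:1])[n:8]c1>>CC(=O)N(C)c1cc[c:4]2[n:9][n:3][n:1][n:8]2c1`. The step drawn here, read from left to right, is an azide-tetrazole ring closure. What do you have on the left? You have a pyridine ring whose carbon C4 carries an azide chain, running from N9 through N3 to N1, with a positive formal charge on N3 and a negative one on N1. Right beside C4 in the ring stands the ring nitrogen N8, which bears no group of its own. What else is on the ring? Across from C4 sits an amide nitrogen with a methyl group and an acetyl group on it. And on the right? You now see a five-membered ring fused to the six-membered ring, and the drawing shows no formal charges. Which bond is new? N8-N1 forms, joining the end of the chain to the ring nitrogen, so C4, N9, N3, N1 and N8 make up the new ring. N8 now has three bonds: to C4, to its carbon neighbour in the pyridine ring and to N1. Which bond is gone? None breaks as drawn. C4-N9, a single bond on the left, gains double-bond character on the right. Electronic energies in the gas phase are used throughout; one set of geometries, optimised at B3LYP-D3(BJ)/def2-SVP, serves both levels; reaction energies are differences between the reactant and the product, each at its lowest located minimum. This step's reaction energy reads 3.4 kcal/mol at B3LYP/def2-SVP and 2.6 kcal/mol at B3LYP-D3(BJ)/def2-SVP; the shift is -0.8 kcal/mol. Over 401 counted steps of this class, the same change of level shifts the reaction energy by -0.8 kcal/mol in the median, by -1.2 kcal/mol to -0.3 kcal/mol in eight of ten; this step is among those counted and lies inside that span. As to a further step of the class, the estimate of the reaction energy at B3LYP-D3(BJ)/def2-SVP is the value at B3LYP/def2-SVP less 0.8 kcal/mol, usually to within 0.5 kcal/mol, that span's farthest reach from its median; the margin is on the shift between the two levels alone, not on how accurate either level is. On this step 3.4 kcal/mol less 0.8 kcal/mol gives 2.6 kcal/mol, which is the value computed at B3LYP-D3(BJ)/def2-SVP to the tenth.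

How often such an estimate holds was counted on some computed cases of the class; for further cases it may hold less often.

On the same geometries the more reliable ωB97M-V/def2-TZVP gives this step a reaction energy of -3.2 kcal/mol. In electronic energy the step is therefore downhill, not uphill.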